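Let us put the step on the board and read it slowly: `O=[N+]([O-])c1cccc([C:3]#[N+:9][O-:1])c1.C[C:5]#[CH:8]>>C[c:5]1[o:1][n:9][c:3](-c2cccc([N+](=O)[O-])c2)[cH:8]1`.

We look at the left-hand side to begin with. C3 carries the aryl ring, and that ring has a nitro group in the meta position. C3 is also bonded to N9, and N9 holds O1, which bears the formal negative charge. In the alkyne, C5 carries the methyl group, while C8 carries a hydrogen. Now we read across to the right-hand side. C3-C8 and O1-C5 are the two new bonds, and the atoms O1, N9, C3, C8 and C5 make up a five-membered ring in the drawn product, with the methyl group on C5 and the aryl ring on C3.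

As drawn, from left to right, this step is a 1,3-dipolar cycloaddition of a nitrile oxide to an alkyne.

At the saddle point, the reacting atoms form a ring of five atoms. That saddle point and the minima on both sides are optimised at B3LYP-D3(BJ)/def2-SVP, and every other level we discuss today is a single point on those geometries. So we have some questions to put on the board. How high is the saddle point above the two separated molecules? How far does that number differ from one level to another? And where does the product stand at each of them?

Before we write any number, we need one convention: unless something else is named, barriers are counted from the separated molecules and given in electronic energy, in the gas phase, at B3LYP-D3(BJ)/def2-SVP.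

We take the other levels one at a time and begin with the shifts. Set against B3LYP-D3(BJ)/def2-SVP, M06-2X/def2-TZVP//B3LYP-D3(BJ)/def2-SVP raises the barrier, counted from the separated molecules, by 7.2 kcal/mol; both barriers are in electronic energy in the gas phase. Next on our list, set against B3LYP-D3(BJ)/def2-SVP, PBE0-D3(BJ)/def2-TZVP//B3LYP-D3(BJ)/def2-SVP raises the barrier, counted from the separated molecules, by 2.1 kcal/mol; both barriers are in electronic energy in the gas phase. The third name brings a new line for the board: set against B3LYP-D3(BJ)/def2-SVP, ωB97M-V/def2-TZVP//B3LYP-D3(BJ)/def2-SVP raises the barrier, counted from the separated molecules, by 4.4 kcal/mol; both barriers are in electronic energy in the gas phase. The last two names share a functional and carry different basis sets. Set against B3LYP-D3(BJ)/def2-SVP, ωB97X-D/6-311+G(d,p)//B3LYP-D3(BJ)/def2-SVP raises the barrier, counted from the separated molecules, by 5.1 kcal/mol; both barriers are in electronic energy in the gas phase. For the other of that pair, set against B3LYP-D3(BJ)/def2-SVP, ωB97X-D/def2-TZVP//B3LYP-D3(BJ)/def2-SVP raises the barrier, counted from the separated molecules, by 6.2 kcal/mol; both barriers are in electronic energy in the gas phase.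

With the shifts in place, we can write the barriers themselves, level by level. On the geometries optimised at B3LYP-D3(BJ)/def2-SVP, the saddle point's and those of the minima on both sides, the barrier in electronic energy above the separated molecules in the gas phase comes to 9.8 kcal/mol at B3LYP-D3(BJ)/def2-SVP, 17.0 kcal/mol at M06-2X/def2-TZVP, 11.9 kcal/mol at PBE0-D3(BJ)/def2-TZVP, 14.2 kcal/mol at ωB97M-V/def2-TZVP, 14.9 kcal/mol at ωB97X-D/6-311+G(d,p) and 16.0 kcal/mol at ωB97X-D/def2-TZVP.

Now we turn to the other end of the path, the ring product. We write down a reaction energy of -83.9 kcal/mol at B3LYP-D3(BJ)/def2-SVP in the gas phase, in electronic energy, between the separate, relaxed molecules of the two sides. Beside it goes a reaction energy of -82.9 kcal/mol at M06-2X/def2-TZVP//B3LYP-D3(BJ)/def2-SVP in the gas phase, in electronic energy, between the separate, relaxed molecules of the two sides. The next line holds a reaction energy of -87.8 kcal/mol at PBE0-D3(BJ)/def2-TZVP//B3LYP-D3(BJ)/def2-SVP in the gas phase, in electronic energy, between the separate, relaxed molecules of the two sides. Under that we put a reaction energy of -87.7 kcal/mol at ωB97M-V/def2-TZVP//B3LYP-D3(BJ)/def2-SVP in the gas phase, in electronic energy, between the separate, relaxed molecules of the two sides. The shared functional then brings a reaction energy of -85.1 kcal/mol at ωB97X-D/6-311+G(d,p)//B3LYP-D3(BJ)/def2-SVP in the gas phase, in electronic energy, between the separate, relaxed molecules of the two sides. The board closes with a reaction energy of -84.6 kcal/mol at ωB97X-D/def2-TZVP//B3LYP-D3(BJ)/def2-SVP in the gas phase, in electronic energy, between the separate, relaxed molecules of the two sides.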